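The reaction as drawn is `CC(=O)[C:6]([CH:7]=[CH2:1])=[CH2:9].FC(F)[CH:3]=[O:4]>>CC(=O)[C:6]1=[CH:7][CH2:1][O:4][C@@H:3](C(F)F)[CH2:9]1`. An acetyl group sits on C6, one of the two inner carbons of the diene, and C6 also carries the methylene end C9. The other inner carbon, C7, carries the methylene end C1. On the partner, C3 is an aldehyde carbon bearing a difluoromethyl group, and O4 is its carbonyl oxygen. The acetyl group thus stands next to C9, while the difluoromethyl group stands directly on C3, the carbon that C9 must bond to.

Two new bonds form, C9-C3 and C1-O4, and a ring of six atoms closes with O4 in it. C6-C7 rises to a double bond, while C9-C6, C7-C1 and C3-O4 each drop to a single bond. In the product `CC(=O)[C:6]1=[CH:7][CH2:1][O:4][C@@H:3](C(F)F)[CH2:9]1` the acetyl group stays on C6, and C3 keeps the difluoromethyl group, between O4 and C9.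

The step drawn here, read from left to right, is a hetero-Diels-Alder reaction of a diene with a heterodienophile.

The saddle point and the minima on both sides were optimised at B3LYP-D3(BJ)/def2-SVP, and every other level named below is a single point on those geometries. At the saddle point the reacting atoms form a ring of six atoms, and the shape is exo, with the difluoromethyl group as the reference group. How high is the barrier at each of these levels? How far does each value stand from the one at the level of the optimisation?

Unless the sentence names something else, read every energy as electronic energy at B3LYP-D3(BJ)/def2-SVP in the gas phase and every barrier as measured from the separated molecules. The optimisation itself yields a 10.7 kcal/mol barrier in electronic energy above the separated molecules at B3LYP-D3(BJ)/def2-SVP in the gas phase. Now the single points, one functional after another. The first of them delivers a 16.7 kcal/mol barrier in electronic energy above the separated molecules at B3LYP/6-31G(d)//B3LYP-D3(BJ)/def2-SVP in the gas phase. The second gives a 15.3 kcal/mol barrier in electronic energy above the separated molecules at B3LYP-D3(BJ)/def2-TZVP//B3LYP-D3(BJ)/def2-SVP in the gas phase. Next stands a 12.4 kcal/mol barrier in electronic energy above the separated molecules at PBE0-D3(BJ)/def2-TZVP//B3LYP-D3(BJ)/def2-SVP in the gas phase. Then comes a 17.0 kcal/mol barrier in electronic energy above the separated molecules at M06-2X/def2-TZVP//B3LYP-D3(BJ)/def2-SVP in the gas phase. The series closes with a 17.1 kcal/mol barrier in electronic energy above the separated molecules at ωB97X-D/6-311+G(d,p)//B3LYP-D3(BJ)/def2-SVP in the gas phase.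

What separates the product from the two starting molecules? The optimisation itself yields a 10.7 kcal/mol barrier in electronic energy above the separated molecules at B3LYP-D3(BJ)/def2-SVP in the gas phase for the climb, and for the whole step the calculation finds a reaction energy that comes to -38.8 kcal/mol in electronic energy between the separate, relaxed molecules of the two sides at B3LYP-D3(BJ)/def2-SVP in the gas phase. The first single point delivers a reaction energy that comes to -32.3 kcal/mol in electronic energy between the separate, relaxed molecules of the two sides at B3LYP/6-31G(d)//B3LYP-D3(BJ)/def2-SVP in the gas phase. The second gives a reaction energy that comes to -30.6 kcal/mol in electronic energy between the separate, relaxed molecules of the two sides at B3LYP-D3(BJ)/def2-TZVP//B3LYP-D3(BJ)/def2-SVP in the gas phase. Next stands a reaction energy that comes to -41.0 kcal/mol in electronic energy between the separate, relaxed molecules of the two sides at PBE0-D3(BJ)/def2-TZVP//B3LYP-D3(BJ)/def2-SVP in the gas phase. Then comes a reaction energy that comes to -38.6 kcal/mol in electronic energy between the separate, relaxed molecules of the two sides at M06-2X/def2-TZVP//B3LYP-D3(BJ)/def2-SVP in the gas phase. The series closes with a reaction energy that comes to -37.5 kcal/mol in electronic energy between the separate, relaxed molecules of the two sides at ωB97X-D/6-311+G(d,p)//B3LYP-D3(BJ)/def2-SVP in the gas phase.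

How far does each single-point barrier stand from the value at the level of the optimisation? Taking the levels in the same order, with B3LYP-D3(BJ)/def2-SVP as the reference, B3LYP/6-31G(d)//B3LYP-D3(BJ)/def2-SVP gives a barrier, counted from the separated molecules, that is 6.0 kcal/mol higher, in electronic energy in the gas phase. For the second single point, with B3LYP-D3(BJ)/def2-SVP as the reference, B3LYP-D3(BJ)/def2-TZVP//B3LYP-D3(BJ)/def2-SVP gives a barrier, counted from the separated molecules, that is 4.6 kcal/mol higher, in electronic energy in the gas phase. Third in the order, with B3LYP-D3(BJ)/def2-SVP as the reference, PBE0-D3(BJ)/def2-TZVP//B3LYP-D3(BJ)/def2-SVP gives a barrier, counted from the separated molecules, that is 1.7 kcal/mol higher, in electronic energy in the gas phase. Fourth, with B3LYP-D3(BJ)/def2-SVP as the reference, M06-2X/def2-TZVP//B3LYP-D3(BJ)/def2-SVP gives a barrier, counted from the separated molecules, that is 6.3 kcal/mol higher, in electronic energy in the gas phase. And for the fifth single point, with B3LYP-D3(BJ)/def2-SVP as the reference, ωB97X-D/6-311+G(d,p)//B3LYP-D3(BJ)/def2-SVP gives a barrier, counted from the separated molecules, that is 6.4 kcal/mol higher, in electronic energy in the gas phase.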